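A: Start with the left side of `CC[C:9](/[CH:7]=[CH:1]\[CH:5]=[CH2:8])=[C:2]=O>>CC[C:9]1=[CH:7][CH:1]=[CH:5][CH2:8][C:2]1=O`. C2 is the central carbon of the ketene: it is bonded to the oxygen and to C9, by a double bond each. C9 carries the ethyl group and the chain that runs on through C7, C1 and C5. That chain stops at C8, a methylene end.

B: And what stands next to C8?

A: Only C5, which bears one hydrogen and is double-bonded to C8 in the reactant. The ethyl group stands on C9, next to C2.

B: What does the right side change?

A: C2-C8 forms and no bond breaks. C9-C7 rises to a double bond, and so does C1-C5. C2-C9, C7-C1 and C5-C8 each drop to a single bond. C2 keeps its oxygen as a ketone, and the ethyl group stays on C9. The drawn product holds a six-membered ring.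

A: The step drawn here, read from left to right, is a six-electron ring closure of a dienylketene to a cyclohexa-2,4-dienone.

B: What would one expect from the structures alone, before any calculation?

A: The forecaster reasoned that one new carbon-carbon bond and nothing broken would make a single concerted event. The path should then run smoothly in one stage.

B: And the height of the climb?

A: The forecaster assumed that the ketene carbon would be electrophilic and that the methylene end would be its natural nucleophilic partner. The forecaster thought the chain geometrically preorganized for closure. The closure should be facile.

B: And where on the path should the transition state fall?

A: The forecaster argued that a normal ketone and a new carbon-carbon bond would more than repay the weaker cumulated bond of the ketene. It concluded that the step should be strongly downhill. It expected so downhill a closure to reach its transition state early with the two closing carbons still far apart.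

B: Then to the calculation. Which terms does it use?

A: The level is B3LYP-D3(BJ)/def2-SVP in the gas phase and the energies are given in electronic energy, unless something else is named; a barrier is counted from the minimum at the reactant end of the path. Charges are IAO charges and bond orders are Wiberg bond orders in the IAO basis.

B: Look at C2 and C8 first. Where do they stand near the start of the stretch in which the bonds change?

A: In the calculation, 4% into the stretch of the path in which the bonds change, the electronic energy at B3LYP-D3(BJ)/def2-SVP in the gas phase stands at 3.0 kcal/mol above the minimum at the reactant end of the path; C2-C8 is 2.59 Å long (bond order 0.08).

B: Next the same pair at the top of the climb. Where does the transition state lie?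

A: The transition state lies at 36% of the stretch of the path in which the bonds change. Here, 36% into the stretch of the path in which the bonds change, the electronic energy at B3LYP-D3(BJ)/def2-SVP in the gas phase stands at 5.9 kcal/mol above the minimum at the reactant end of the path; C2-C8 is 2.26 Å long (bond order 0.26). The point at 36% of that stretch is not the path's end: its energy stands 39.8 kcal/mol above the minimum at the product end of the path. The step carries a -33.9 kcal/mol reaction energy in electronic energy between the minima at the two ends of the path at B3LYP-D3(BJ)/def2-SVP in the gas phase.

B: How high is the climb, then?

A: The saddle point comes out with a barrier of 5.9 kcal/mol in electronic energy above the minimum at the reactant end of the path at B3LYP-D3(BJ)/def2-SVP in the gas phase. Beside it stands a barrier of 9.0 kcal/mol in electronic energy above the minimum at the reactant end of the path at ωB97M-V/def2-TZVP//B3LYP-D3(BJ)/def2-SVP in the gas phase.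

B: Take the height of the climb.

A: On the height, the blind forecast of 12.0 kcal/mol for the barrier in electronic energy above the minimum at the reactant end of the path at B3LYP-D3(BJ)/def2-SVP in the gas phase lies 6.1 kcal/mol over the calculated value.

B: And the position of the saddle point?

A: The blind forecast that the transition state would be early holds: judged by how far the bond changes have come, the transition state is early.

B: The shape of the path?

A: The forecast that the path would run in one stage holds: the path has a single stage.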